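A: Take the bonds in `COC(OC)[C@H:3](C(C)C)[C:4](=O)[N:5]=[N+:2]=[N-:9]>>COC(OC)[C@H:3](C(C)C)[N:5]=[C:4]=O.[N:2]#[N:9]`: C3-N5 forms, while C3-C4 and N5-N2 break. The step drawn here, read from left to right, is a Curtius rearrangement.

B: What does the chain look like around those atoms?

A: In the reactant, N5 stands between C4 and N2, and N9 is the end of the chain. C3 carries a hydrogen, the isopropyl group and the dimethoxymethyl group, and its fourth neighbour is C4. On the product side, N5 has taken the place of C4 on C3.

B: And C4 itself?

A: C4 stays bonded to N5, and C4-N5 rises to a double bond. The oxygen on C4 is drawn double on both sides. N2-N9 rises to a triple bond, and N2 and N9 leave as a molecule of dinitrogen.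

B: Where do the structures for the energies come from?

A: The saddle point and the minima on both sides were optimised at B3LYP-D3(BJ)/def2-SVP. Every other level is a single point on those geometries.

B: Two questions, then. How high does the saddle point stand above the reactant? And how far does that number differ from level to level?

A: For the energies, barriers are counted from the reactant at its lowest located minimum; unless something else is named they are given in electronic energy, in the gas phase, at B3LYP-D3(BJ)/def2-SVP.

B: Start with the shifts. What does the first single point do?

A: Going from B3LYP-D3(BJ)/def2-SVP to B3LYP/def2-SVP//B3LYP-D3(BJ)/def2-SVP, in electronic energy in the gas phase, moves the barrier, counted from the reactant at its lowest located minimum, by 0.3 kcal/mol, which counts as about the same.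

B: And the next level?

A: Going from B3LYP-D3(BJ)/def2-SVP to PBE0-D3(BJ)/def2-TZVP//B3LYP-D3(BJ)/def2-SVP, in electronic energy in the gas phase, moves the barrier, counted from the reactant at its lowest located minimum, by 0.0 kcal/mol, which counts as about the same.

B: The remaining two levels come next, one basis set after the other.

A: Going from B3LYP-D3(BJ)/def2-SVP to ωB97X-D/def2-SVP//B3LYP-D3(BJ)/def2-SVP, in electronic energy in the gas phase, raises the barrier, counted from the reactant at its lowest located minimum, by 3.0 kcal/mol. Next, going from B3LYP-D3(BJ)/def2-SVP to ωB97X-D/def2-TZVP//B3LYP-D3(BJ)/def2-SVP, in electronic energy in the gas phase, lowers the barrier, counted from the reactant at its lowest located minimum, by 2.1 kcal/mol.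

B: Now the barriers themselves, in that same order.

A: On the geometries optimised at B3LYP-D3(BJ)/def2-SVP, the saddle point's and those of the minima on both sides, the barrier in electronic energy above the reactant at its lowest located minimum in the gas phase comes to 35.5 kcal/mol at B3LYP-D3(BJ)/def2-SVP, 35.1 kcal/mol at B3LYP/def2-SVP, 35.5 kcal/mol at PBE0-D3(BJ)/def2-TZVP, 38.5 kcal/mol at ωB97X-D/def2-SVP and 33.4 kcal/mol at ωB97X-D/def2-TZVP.

B: What about the two ends of the step, with the products apart from each other?

A: The step carries a reaction energy of -45.0 kcal/mol in electronic energy between the separate, relaxed molecules of the two sides at B3LYP-D3(BJ)/def2-SVP in the gas phase. Next comes a reaction energy of -48.4 kcal/mol in electronic energy between the separate, relaxed molecules of the two sides at B3LYP/def2-SVP//B3LYP-D3(BJ)/def2-SVP in the gas phase. The list goes on with a reaction energy of -44.2 kcal/mol in electronic energy between the separate, relaxed molecules of the two sides at PBE0-D3(BJ)/def2-TZVP//B3LYP-D3(BJ)/def2-SVP in the gas phase. The last two entries are a reaction energy of -46.9 kcal/mol in electronic energy between the separate, relaxed molecules of the two sides at ωB97X-D/def2-SVP//B3LYP-D3(BJ)/def2-SVP in the gas phase and a reaction energy of -50.8 kcal/mol in electronic energy between the separate, relaxed molecules of the two sides at ωB97X-D/def2-TZVP//B3LYP-D3(BJ)/def2-SVP in the gas phase.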